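What bonds have to be made and broken in `O=C(C(F)(F)F)[C:3]1=[CH:9][CH2:7][CH2:10][CH:5]=[CH:6]1.N#C/[CH:2]=[CH:12]/C#N>>O=C(C(F)(F)F)[c:3]1[cH:9][cH:7][cH:10][cH:5][cH:6]1.N#C[CH2:2][CH2:12]C#N`, and how high is the barrier?

Two bonds form, H7-C2 and H10-C12, and two break, H7-C7 and C10-H10. The step drawn here, read from left to right, is a transfer of two hydrogens from a dihydroarene to an alkene, drawn as one step. The dihydroarene is `O=C([C:3]1=[CH:9][CH2:7][CH2:10][CH:5]=[CH:6]1)C(F)(F)F`, a six-membered carbon ring; running round it, the atoms are C3, C9, C7, C10, C5 and C6. As drawn, the ring holds two double bonds, C3-C9 and C5-C6. C7 and C10 are neighbours in the ring, and each is a methylene carbon with two hydrogens: H7 is one of the pair on C7, and H10 is one of the pair on C10. C3 carries a trifluoroacetyl group, a carbonyl whose carbon also bears a trifluoromethyl group. C9, C5 and C6 carry one hydrogen each.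

The alkene is `N#C/[CH:2]=[CH:12]/C#N`. Its double bond is C2-C12, and each of these two carbons bears one hydrogen and one cyano group, trans to each other as drawn.

The two hydrogens that move leave neighbouring ring atoms and arrive on neighbouring alkene atoms: H7 passes from C7 to C2, and H10 passes from C10 to C12. The ring of the product `O=C([c:3]1[cH:9][cH:7][cH:10][cH:5][cH:6]1)C(F)(F)F` is a benzene ring with the trifluoroacetyl group on C3 and one hydrogen on each of its five other carbons. C7-C10, C7-C9, C10-C5 and C3-C6, single as drawn on the left, gain double-bond character, and C3-C9 and C5-C6, double as drawn on the left, become bonds of that benzene ring. In `N#C[CH2:2][CH2:12]C#N`, C2-C12 drops to a single bond, and C2 and C12 are methylene carbons, each still bearing its cyano group. The carbon-oxygen double bond, the carbon-fluorine bonds and the cyano groups stand as drawn on both sides.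

Counted from the separated molecules; in this class two molecules meet at the saddle point; all at B3LYP-D3(BJ)/def2-SVP in the gas phase, the geometries and harmonic frequencies too. Added here is the change in zero-point energy, the energy that a molecule's vibrations keep even at absolute zero. The barrier goes from 20.9 kcal/mol in electronic energy to 17.7 kcal/mol with zero-point energy: by -3.2 kcal/mol. Four in five of 33 counted reactions of the class show a correction from -3.5 kcal/mol to -2.4 kcal/mol, median -3.2 kcal/mol. Among these reactions a correction of -3.2 kcal/mol brought the electronic barrier to the one with zero-point energy, within a margin of 0.8 kcal/mol, in at least four cases in five. 20.9 kcal/mol less 3.2 kcal/mol leaves 17.7 kcal/mol; computed: 17.7 kcal/mol; the gap, 0.0 kcal/mol, lies inside the margin. On the same geometries the more reliable ωB97M-V/def2-TZVP gives this step an electronic barrier of 31.9 kcal/mol.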